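Look at the two drawings with me, and begin where the forecaster began. The forecaster reasoned that a reactant with a formal negative charge and a formal positive charge would give up a great deal of energy when the two cancel. It reasoned that nothing would screen those charges in the gas phase, so the pull toward the neutral product should be all the stronger. From that pull the forecaster inferred that the transition state would be early, with the breaking bond expected to be only partly stretched and the new bond expected to be long.

What can you read off the structures yourself? The reactant is `C/C(=[C-:7]\O)[N+:9](C)(C)[CH3:2]`. C7 carries the formal negative charge and a hydroxyl group, and N9 carries the formal positive charge and three methyl groups, one of which is C2. One carbon atom stands between C7 and N9, joined to C7 by the double bond. The product is `C/C(=[C:7](\O)[CH3:2])[N:9](C)C`, drawn with no formal charges. Two bonds change between the pictures: C2-N9 breaks and C2-C7 forms. The reacting atoms make a ring of four atoms at the saddle point.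

How did the forecaster get to a barrier? The forecaster pictured the methyl group in that four-membered arrangement and expected such a shift to be costly in itself. It thought the hydroxyl group would take up some of the negative charge, which should add a bit to the cost. It thought the amine would be a reasonable leaving group, which should help. The forecaster weighed the expected intrinsic cost against the expected thermodynamic pull, and that gave its guess for the barrier.

Now to the calculation, geometry first. At the saddle point it gives 2.04 Å for C2-N9 and 2.34 Å for C2-C7 at the transition state. How much bonding is there in each contact? A word on terms: by bond order is meant the Wiberg bond order in the IAO basis, by charge the IAO charge, at B3LYP-D3(BJ)/def2-SVP on the data set's geometries. The calculation finds C2-N9 with a bond order of 0.44 at the transition state and C2-C7 with a bond order of 0.45. On how far each has come: C2-N9 has made 54% of its change in bond order, and C2-C7 has made 41% of its change in bond order. For the pair as a whole, the two forming and breaking bonds have made 47% of their change in bond order on average. Where does the charge sit? The calculation gives C7 with a charge of -0.05 e, C2 with a charge of -0.31 e and N9 with a charge of -0.05 e.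

Next you need energies, and a convention for them: what follows is electronic energy at B3LYP-D3/TZVP in the gas phase wherever nothing else is named, with each barrier counted from the reactant as the data set optimised it on its own. The RGD1 data set gives the energies, at B3LYP-D3/TZVP; ours, on the set's geometries, are the bond orders and charges, at B3LYP-D3(BJ)/def2-SVP; the set assigned the saddle point to this reaction with a trained classifier, and it reports no path followed from it at a DFT level. The data set lists this step in the opposite direction: the side told here as the reactant is the one that it lists as the product, and the barrier told here is counted from the data set's own energies of the saddle point and of that side.

How high is the climb? The calculation gives a barrier of 32.0 kcal/mol in electronic energy at B3LYP-D3/TZVP in the gas phase (above the reactant as the data set optimised it on its own). And what does cancelling the two formal charges yield? The calculation gives a -65.8 kcal/mol reaction energy in electronic energy at B3LYP-D3/TZVP in the gas phase (between the molecules of the two sides, each as the data set optimised it on its own). For the way back, the calculation gives a reverse barrier in electronic energy at B3LYP-D3/TZVP in the gas phase (above the product as the data set optimised it on its own) that comes to 97.9 kcal/mol.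

Now go through the items one by one with me. On the breaking bond: the blind forecast of 2.00 Å for C2-N9 at the transition state is 0.04 Å shorter than the calculated value and counts as a hit. On the forming bond: the forecast of 2.30 Å for C2-C7 is 0.04 Å shorter than the calculated value and counts as a hit. On the look of the saddle point: the blind forecast that the transition state would be early does not hold: the saddle point is central. On the height of the climb: the blind forecast of 28.0 kcal/mol for the barrier in electronic energy at B3LYP-D3/TZVP in the gas phase (above the reactant as the data set optimised it on its own) lies 4.0 kcal/mol under the calculated value.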